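Which bonds have to be made and which broken in `Fc1ccc([C:2]#[N+:8][CH2-:7])cc1.C[C:9]#[C:3]c1ccco1>>C[C:9]1=[C:3](c2ccco2)[CH2:7][N:8]=[C:2]1c1ccc(F)cc1`? The step drawn here, read from left to right, is a 1,3-dipolar cycloaddition of a nitrile ylide to an alkyne.

Bonds to make: C2-C9 and C7-C3, both carbon-carbon, both new on the product side. As drawn, two bonds form and none breaks outright; what the drawing shows besides is bonds losing multiplicity. C9-C3 is a triple bond in the alkyne and a double bond on the product side. The carbon-nitrogen triple bond of the ylide appears in the product as a double bond.

Left side, two molecules. The first is the nitrile ylide: C2 and N8 share the triple bond, N8 has the formal positive charge, and C7, the methylene end on N8, has the formal negative charge. C2, the other reacting end, carries a para-fluorophenyl ring. The second is the alkyne, with C9 and C3 as its two reacting carbons. C9 bears a methyl group. C3 bears a furan ring, attached through the ring carbon next to the oxygen.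

Pairing to keep straight: the aryl-bearing C2 joins the methyl-bearing C9, and the methylene C7 joins the furan-bearing C3.

Right side, one neutral molecule with no formal charges. Its new ring has five members, in the sequence C2, C9, C3, C7, N8, with one nitrogen among them.

A single level serves throughout, B3LYP-D3(BJ)/def2-SVP in the gas phase, for geometries and harmonic frequencies too; a reaction energy here is the product side's energy less the reactant side's, taken between the separate, relaxed molecules of the two sides; throughout this class two molecules become one; 298.15 K, every species an ideal gas at 1 atm. This step's reaction energy is -92.1 kcal/mol in electronic energy and -72.0 kcal/mol in free energy: a correction of +20.1 kcal/mol. Two molecules end as one, so free motion has turned into vibration: the entropy term alone comes to +16.1 kcal/mol; zero-point energy and thermal enthalpy make up the other +4.0 kcal/mol of the correction. Leaving the class aside and counting all 22,021 computed steps in which two molecules become one, none larger than 28 non-hydrogen atoms, the median of the corrections is +18.1 kcal/mol and four in five fall between +16.1 kcal/mol and +19.7 kcal/mol; without a class to go by, the estimate is the electronic reaction energy plus 18.1 kcal/mol, give or take 2.0 kcal/mol. That count is mostly of cycloadditions, though, and a whole class of any kind can lie outside its margin, often at about 15 kcal/mol. Within the class, over 296 counted steps, the correction has its median at +19.5 kcal/mol; +18.7 kcal/mol to +20.5 kcal/mol holds four of five; the step told here stands inside that range. To estimate the reaction energy in free energy of a further step of this class, add 19.5 kcal/mol to its electronic reaction energy and allow 1.0 kcal/mol, that range's farthest reach from its median; a margin here is on the correction alone, not on the reaction energy's own accuracy. This step by the coarser rule: -74.0 kcal/mol, against -72.0 kcal/mol from the calculation, a gap of 2.0 kcal/mol, inside that rule's margin of 2.0 kcal/mol. With the class's median instead, -92.1 kcal/mol plus 19.5 kcal/mol makes -72.6 kcal/mol, 0.6 kcal/mol away from the computed -72.0 kcal/mol, inside the class's margin of 1.0 kcal/mol; the nearer estimate is the class's.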